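The bonds to be made and broken are read off the drawn reaction, `[CH:5]#[N+:1][S-:8].COC(=O)[C:4]#[C:3]c1ccccc1>>COC(=O)[c:4]1[cH:5][n:1][s:8][c:3]1-c1ccccc1`. As drawn, from left to right, this step is a 1,3-dipolar cycloaddition of a nitrile sulfide to an alkyne. Two bonds have to be made, C5-C4 and S8-C3, and the drawing shows no bond that has to be broken outright. The left side holds two separate molecules. The first, `[CH:5]#[N+:1][S-:8]`, is the nitrile sulfide: a chain of three heavy atoms in which C5 carries one hydrogen and a triple bond to N1, and N1 is singly bonded to the terminal sulfur S8. N1 bears a formal positive charge and S8 a formal negative charge. The second, `COC(=O)[C:4]#[C:3]c1ccccc1`, is an alkyne with different groups at its two ends: C4 carries a methyl ester group, bonded through the carbonyl carbon, and C3 carries a phenyl ring. Neither C4 nor C3 has a hydrogen, whereas C5 does. The right side holds a single molecule, `COC(=O)[c:4]1[cH:5][n:1][s:8][c:3]1-c1ccccc1`, an isothiazole: a five-membered ring with its sulfur and nitrogen atoms adjacent and with no formal charges. The new bond C5-C4 joins the nitrile sulfide's carbon to the ester-bearing alkyne carbon. The new bond S8-C3 joins the sulfur to the phenyl-bearing alkyne carbon. Written in its one Kekulé form, the ring shows the remaining changes: C5-N1 drops to a double bond, and C4-C3 drops to a double bond. Only the level of the energy changes: the geometries are those of B3LYP-D3(BJ)/def2-SVP; electronic energies in the gas phase are used throughout; by reaction energy is meant the difference between the separate, relaxed molecules of the two sides. This step's reaction energy reads -86.2 kcal/mol at B3LYP-D3(BJ)/def2-SVP and -91.6 kcal/mol at ωB97M-V/def2-TZVP; the shift is -5.4 kcal/mol. Over 396 counted steps of this class, the shift has its median at -6.5 kcal/mol; -8.3 kcal/mol to -4.7 kcal/mol holds eight of ten; this step, one of those counted, lies inside that span. For a further step in this class, its reaction energy at B3LYP-D3(BJ)/def2-SVP less 6.5 kcal/mol stands for the one at ωB97M-V/def2-TZVP, usually to within 1.8 kcal/mol, as far as that span reaches from the median; such a margin covers the move from one level to the other and says nothing of the error left at the second. Worked on this step, -86.2 kcal/mol less 6.5 kcal/mol makes -92.7 kcal/mol, against -91.6 kcal/mol at ωB97M-V/def2-TZVP, 1.1 kcal/mol away, inside the margin.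

How often such an estimate holds was counted on some computed cases of the class; for further cases it may hold less often.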